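Drawn as `O=[C:7]=[CH:4]C(F)(F)F.COC(=O)OC[CH:3]=[O:2]>>COC(=O)OC[C@@H:3]1[C@@H:4](C(F)(F)F)[C:7](=O)[O:2]1`, this step has to make two new bonds, C4-C3 and C7-O2. No bond breaks outright as drawn. C4-C7 drops to a single bond, and C3-O2 drops to a single bond. C4 carries the trifluoromethyl group, C3 carries the methylene arm of the carbonate, and C7 keeps its outer oxygen. In the product, `COC(=O)OC[C@H]1OC(=O)[C@@H]1C(F)(F)F`, a ring of four atoms stands where the two open molecules were.

As drawn, from left to right, this step is a [2+2] cycloaddition of a ketene with a carbonyl compound to a beta-lactone.

How high is the barrier of this step? A careful reader stops at that word and asks what is being counted. Which kind of energy is meant, from which starting point, at which level, in which medium? Each of these has to be fixed before a figure means anything. Unless something else is named, an energy here is an electronic energy at ωB97M-V/def2-TZVP on geometries from B3LYP-D3(BJ)/def2-SVP in the gas phase, and a barrier is counted from the separated molecules. On that footing the calculation finds a barrier in electronic energy above the separated molecules at ωB97M-V/def2-TZVP//B3LYP-D3(BJ)/def2-SVP in the gas phase that comes to 23.4 kcal/mol.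

Is a bare electronic energy enough? Zero-point energy is the vibrational energy that a molecule keeps even in its lowest vibrational state. Adding it brings a barrier in electronic energy with zero-point energy above the separated molecules at ωB97M-V/def2-TZVP//B3LYP-D3(BJ)/def2-SVP in the gas phase that comes to 25.1 kcal/mol. What does enthalpy make of the step? The answer here is a barrier in enthalpy above the separated molecules at ωB97M-V/def2-TZVP//B3LYP-D3(BJ)/def2-SVP in the gas phase that comes to 24.5 kcal/mol. And free energy, in its plain harmonic form? The step then stands at a barrier in free energy (harmonic, 1 atm) above the separated molecules at ωB97M-V/def2-TZVP//B3LYP-D3(BJ)/def2-SVP in the gas phase that comes to 38.1 kcal/mol.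

That figure still rests on two choices, and a sceptic tests each. The low modes can be handled in another way. Doing so brings a barrier in free energy (low modes after Grimme, 1 atm) above the separated molecules at ωB97M-V/def2-TZVP//B3LYP-D3(BJ)/def2-SVP in the gas phase that comes to 39.1 kcal/mol. The standard state can be changed as well. For the harmonic treatment the outcome is a barrier in free energy (harmonic, 1 M) above the separated molecules at ωB97M-V/def2-TZVP//B3LYP-D3(BJ)/def2-SVP in the gas phase that comes to 36.2 kcal/mol. For the other treatment of the low modes it is a barrier in free energy (low modes after Grimme, 1 M) above the separated molecules at ωB97M-V/def2-TZVP//B3LYP-D3(BJ)/def2-SVP in the gas phase that comes to 37.3 kcal/mol.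

What happens if the geometries stay and only the method for the energy is exchanged? The barrier in electronic energy above the separated molecules in the gas phase, always with the saddle point and the minima on both sides as optimised at B3LYP-D3(BJ)/def2-SVP, comes to 18.2 kcal/mol at B3LYP-D3(BJ)/def2-SVP, 24.9 kcal/mol at M06-2X/def2-TZVP, 18.9 kcal/mol at PBE0-D3(BJ)/def2-TZVP, 24.9 kcal/mol at ωB97X-D/def2-TZVP and 23.4 kcal/mol at ωB97M-V/def2-TZVP. How does each compare with the level that produced the geometries? In electronic energy in the gas phase, the change from B3LYP-D3(BJ)/def2-SVP to M06-2X/def2-TZVP//B3LYP-D3(BJ)/def2-SVP raises the barrier, counted from the separated molecules, by 6.7 kcal/mol, and in electronic energy in the gas phase, the change from B3LYP-D3(BJ)/def2-SVP to ωB97X-D/def2-TZVP//B3LYP-D3(BJ)/def2-SVP raises the barrier, counted from the separated molecules, by 6.7 kcal/mol. For the remaining method, in electronic energy in the gas phase, the change from B3LYP-D3(BJ)/def2-SVP to PBE0-D3(BJ)/def2-TZVP//B3LYP-D3(BJ)/def2-SVP moves the barrier, counted from the separated molecules, by 0.7 kcal/mol, which counts as about the same.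

One setting is still untested: the medium. Take acetonitrile: going from the gas phase to a conductor-like polarizable continuum model of acetonitrile at B3LYP-D3(BJ)/def2-SVP, in electronic energy, moves the barrier, counted from the separated molecules, by 0.2 kcal/mol, which counts as about the same, while going from the gas phase to the SMD (solvation model based on density) continuum model of acetonitrile at B3LYP-D3(BJ)/def2-SVP, in electronic energy, moves the barrier, counted from the separated molecules, by 0.5 kcal/mol, which counts as about the same. Take toluene: going from the gas phase to a conductor-like polarizable continuum model of toluene at B3LYP-D3(BJ)/def2-SVP, in electronic energy, moves the barrier, counted from the separated molecules, by 0.2 kcal/mol, which counts as about the same, while going from the gas phase to the SMD (solvation model based on density) continuum model of toluene at B3LYP-D3(BJ)/def2-SVP, in electronic energy, moves the barrier, counted from the separated molecules, by 0.1 kcal/mol, which counts as about the same.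

Where does the step end, once the ring is closed? The calculation closes the path with a -26.8 kcal/mol reaction energy in electronic energy between the minima at the two ends of the path at ωB97M-V/def2-TZVP//B3LYP-D3(BJ)/def2-SVP in the gas phase and with a -24.0 kcal/mol reaction energy in electronic energy between the minima at the two ends of the path at B3LYP-D3(BJ)/def2-SVP in the gas phase.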